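What can be said before anything is computed? The drawing comes before any claim. One reactant is `CC(=O)/[CH:1]=[N+:8](/C)[O-:5]`: C1 bears an acetyl group and a hydrogen and is double-bonded to N8, while N8 bears a methyl group and O5, with a formal positive charge on N8 and a formal negative charge on O5. The other reactant is `Br[C:2]#[CH:4]`: a triple bond C2-C4 with bromine on C2 and hydrogen on C4. The ends that can react are C1 and O5 on one side, C2 and C4 on the other. What has to be settled is which atom meets which.

Two pairings exist. In the substituted carbon at oxygen path, `CC(=O)/[CH:1]=[N+:8](/C)[O-:5].Br[C:2]#[CH:4]>>CC(=O)[C@@H:1]1[N:8](C)[O:5][C:2](Br)=[CH:4]1`, C1-C4 and O5-C2 form, and bromine ends up on the carbon bound to O5. In the substituted carbon at carbon path, `CC(=O)/[CH:1]=[N+:8](/C)[O-:5].Br[C:2]#[CH:4]>>CC(=O)[C@H:1]1[N:8](C)[O:5][CH:4]=[C:2]1Br`, C1-C2 and O5-C4 form, and bromine ends up on the carbon bound to C1. In both, C1-N8 drops to a single bond and C2-C4 drops to a double bond. Each product as drawn holds a ring of five atoms.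

What could be made of these structures with no number in hand? The forecaster reasoned that the acetyl group would make C1 the most electrophilic site of the dipole. The forecaster thought that O5 would remain the nucleophilic end. The forecaster reasoned that bromine would withdraw by induction but push lone-pair density into the triple bond. It also expected that C4 would gain the most occupied-orbital character. The forecaster argued that the best match would pair C1 with C4 and O5 with C2. The forecaster judged that bromine would be worse placed next to C1 with its acetyl group than next to the lean oxygen end. The forecaster expected that the substituted carbon at oxygen path would have the lower barrier and that a definite gap would separate the two paths.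

The setting, unless another is named: electronic energy, ωB97M-V/def2-TZVP//B3LYP-D3(BJ)/def2-SVP, the gas phase, with a barrier measured from the separated molecules. The blind forecast that the substituted carbon at oxygen path would have the lower barrier holds: the barrier in electronic energy above the separated molecules at ωB97M-V/def2-TZVP//B3LYP-D3(BJ)/def2-SVP in the gas phase on the substituted carbon at oxygen path, 11.4 kcal/mol, is lower than that on the substituted carbon at carbon path, 12.5 kcal/mol. As for the size of the separation, the blind forecast of 2.5 kcal/mol for the gap by which the substituted carbon at oxygen path would lie below the other, both barriers taken in electronic energy above the separated molecules at ωB97M-V/def2-TZVP//B3LYP-D3(BJ)/def2-SVP in the gas phase, came out 1.4 kcal/mol too large, which counts as a hit.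

In the calculation the substituted carbon at oxygen path is favoured over the substituted carbon at carbon path, of the paths computed, and the barrier in electronic energy above the separated molecules at ωB97M-V/def2-TZVP//B3LYP-D3(BJ)/def2-SVP in the gas phase of the substituted carbon at oxygen path lies 1.1 kcal/mol below that of the substituted carbon at carbon path.

Two barriers leave a sceptic asking what stands behind them. In both transition states the acetyl carbonyl group is s-trans to the reacting C1-N8 double bond, and in both the reacting atoms form a ring of five atoms. How far have the new bonds come at these points? The bond orders are of Wiberg's kind, in the IAO basis, at B3LYP-D3(BJ)/def2-SVP. For the pair C1-C4 and O5-C2, C1-C4 has made 31% of its change in bond order at the transition state of the substituted carbon at oxygen path, and O5-C2 has made 28% of its change in bond order. And the other pairing? Here C1-C2 has made 29% of its change in bond order at the transition state of the substituted carbon at carbon path, and O5-C4 has made 30% of its change in bond order. O5-C4 and C1-C2 are about equally far along at the transition state of the substituted carbon at carbon path. Where do these saddle points stand on the way from reactants to products? The transition state is early in both paths. Set one beside the other, the two paths are about the same in the mean share of their change in bond order that the two forming bonds have made and the synchronicity, all at the transition state.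

Could the products differ, then? The reaction energy in electronic energy between the separate, relaxed molecules of the two sides at ωB97M-V/def2-TZVP//B3LYP-D3(BJ)/def2-SVP in the gas phase on the substituted carbon at oxygen path, -54.1 kcal/mol, is lower than that on the substituted carbon at carbon path, -52.8 kcal/mol.

A sceptic's remaining question is how much hangs on the choice of method. The barrier in electronic energy above the separated molecules at B3LYP-D3(BJ)/def2-SVP in the gas phase on the substituted carbon at carbon path, 8.6 kcal/mol, and that on the substituted carbon at oxygen path, 8.2 kcal/mol, are about the same.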